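`O=[C:3]1[CH:7]=[C:9](F)[C@@H:2]1F`

C3-C2 breaks, C3-C7 rises to a double bond, C9-C2 rises to a double bond, and C7-C9 drops to a single bond. One link is lost outright, and no two atoms that start unconnected end up bonded. One molecule goes in and one comes out, with the same atoms. The whole reaction in labels: `O=[C:3]1[CH:7]=[C:9](F)[C@@H:2]1F>>O=[C:3]=[CH:7]/[C:9](F)=[CH:2]/F`.

The reactant is `O=C1C=C(F)[C@@H]1F`, labelled `O=[C:3]1[CH:7]=[C:9](F)[C@@H:2]1F`. It is a four-membered ring of carbon atoms with one ketone carbonyl, one carbon-carbon double bond and two fluorines. Going round the ring: C3 is the carbonyl carbon, bonded to C7 and C2. C7 carries one hydrogen and stands between C3 and C9. C9 carries a fluorine and is joined to C2. C2 is the saturated ring carbon, with one hydrogen and the second fluorine, and it is the one stereocentre in the molecule. Note for later: one end of the breaking link is the carbonyl carbon, the other end carries a fluorine directly, and the other fluorine sits one atom along, on C9.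

The product is `O=C=C/C(F)=C/F`, labelled `O=[C:3]=[CH:7]/[C:9](F)=[CH:2]/F`: the ring is gone, and the same four carbons form an open chain. The oxygen stays on C3, which now stands between that oxygen and C7 in a cumulated unit. C7 keeps its hydrogen. C9 keeps its fluorine and now links C7 to C2. C2 keeps its hydrogen and its fluorine and is the end of the chain, with its stereocentre gone. As drawn, the fluorine on C2 stands trans to C7. No atom migrates: oxygen, both fluorines and both hydrogens all stay on the carbons they started on.

This reaction's class has a card, which rests on 30 reactions of our own computing; each is, as drawn, an electrocyclic ring opening of a cyclobutenone to a vinylketene, and has a path that joins its two ends; all of them start from a 4-fluorocyclobutenone with a group at position 3. The level is ωB97M-V/def2-TZVP//B3LYP-D3(BJ)/def2-SVP in the gas phase, the energies are electronic, and a barrier counts from the minimum at the reactant end of the path. The card's median barrier is 26.0 kcal/mol, and eight of ten of its barriers lie between 24.6 kcal/mol and 38.5 kcal/mol. Tried on its own members, each left out in turn, the median of the others misses the calculated barrier by 3.0 kcal/mol on the mean; 77% of these estimates lie within two kcal/mol. The card's estimate for this reaction, made without it, comes to 26.0 kcal/mol. Calculated, the barrier is 24.2 kcal/mol. Among the card's barriers this one lies under the lower end of the span that holds eight of ten. The estimate is 1.8 kcal/mol too high; this miss is smaller than the card's mean error, 3.0 kcal/mol. At the saddle point, C3-C2: between 2.07 Å and 2.12 Å in eight of ten of the card's reactions, 2.10 Å by the card's estimate, 2.10 Å in the calculation. The saddle point is central, judged by how far the bond changes have come.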